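I start with what is drawn. In `CS[CH:3]=[C:5]=O` a methylthio group sits on C3, C3 is double-bonded to C5, and C5 carries an oxygen of its own by a second double bond. In `[O:1]=[CH:9]c1cc(F)cc(F)c1` C9 is double-bonded to O1, and C9 bears one hydrogen and a phenyl ring with two fluorine atoms. Two bonds form: C3-C9 and C5-O1. C3-C5 drops to a single bond. C9-O1 drops to a single bond as well. The product holds a four-membered ring.

One saddle point connects these structures. How high is it? Which number do I get in each kind of energy? From which zero do I count? I fix my convention now: energies are given in electronic energy at ωB97M-V/def2-TZVP//B3LYP-D3(BJ)/def2-SVP in the gas phase, unless something else is named, and a barrier is counted from the separated molecules. On that footing, the calculation finds a barrier of 20.8 kcal/mol in electronic energy above the separated molecules at ωB97M-V/def2-TZVP//B3LYP-D3(BJ)/def2-SVP in the gas phase. That is my base.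

I go on to the next kind. Zero-point energy is the energy of vibration that every molecule keeps even in its lowest state. With it included, the step has a barrier of 22.0 kcal/mol in electronic energy with zero-point energy above the separated molecules at ωB97M-V/def2-TZVP//B3LYP-D3(BJ)/def2-SVP in the gas phase. I go one kind further. For this step I write down a barrier of 21.6 kcal/mol in enthalpy above the separated molecules at ωB97M-V/def2-TZVP//B3LYP-D3(BJ)/def2-SVP in the gas phase.

Now free energy, with the harmonic treatment. The computed step carries a barrier of 34.3 kcal/mol in free energy (harmonic, 1 atm) above the separated molecules at ωB97M-V/def2-TZVP//B3LYP-D3(BJ)/def2-SVP in the gas phase. I turn to the low modes. Treated that way, the step has a barrier of 35.8 kcal/mol in free energy (low modes after Grimme, 1 atm) above the separated molecules at ωB97M-V/def2-TZVP//B3LYP-D3(BJ)/def2-SVP in the gas phase. The standard state comes last. At that standard state I note a barrier of 33.9 kcal/mol in free energy (low modes after Grimme, 1 M) above the separated molecules at ωB97M-V/def2-TZVP//B3LYP-D3(BJ)/def2-SVP in the gas phase. The harmonic treatment at the same standard state has a barrier of 32.4 kcal/mol in free energy (harmonic, 1 M) above the separated molecules at ωB97M-V/def2-TZVP//B3LYP-D3(BJ)/def2-SVP in the gas phase.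

That settles the kinds, and I move to the zero. So far I have stood on the separated molecules. Back in bare electronic energy and from the other starting point, the calculation has a barrier of 24.1 kcal/mol in electronic energy above the complex of the two partners at ωB97M-V/def2-TZVP//B3LYP-D3(BJ)/def2-SVP in the gas phase. How far apart do the two zeros lie on the geometry's own footing? Counted from the complex of the two partners the barrier in electronic energy at B3LYP-D3(BJ)/def2-SVP in the gas phase is 4.8 kcal/mol higher than counted from the separated molecules. Keep basis-set superposition in mind: with a double-zeta basis, partners that sit close use each other's basis functions, so the complex and the saddle point both come out a few kcal/mol too low relative to the separated molecules.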